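Let us put the step on the board: `C=C/C=C/[c:5]1o[cH:8][cH:7][cH:9]1.O=C(C(F)(F)F)[CH:1]=[CH2:6]>>C=C/C=C/[C@@:5]12O[C@@H:8]([CH:7]=[CH:9]1)[C@H:1](C(=O)C(F)(F)F)[CH2:6]2`. The forecaster thought that the trifluoromethyl ketone group should pull electron density out of the alkene beside it, and that this alkene should be strongly activated. As drawn, from left to right, this step is a Diels-Alder reaction. Partner A is `C=C/C=C/[c:5]1[cH:9][cH:7][cH:8]o1`, which bears C5, C7, C8 and C9, and partner B is `[CH2:6]=[CH:1]C(=O)C(F)(F)F`, which bears C1 and C6.

Let us read the drawing with care. C5 carries the butadienyl chain and C1 carries the trifluoroacetyl group. Two bonds form, C5-C6 and C8-C1. C6-C1 drops to a single bond, and in the five-membered ring of partner A the bonds C5-C9 and C7-C8 drop to single bonds while C9-C7 rises to a double bond. The oxygen stays bonded to C5 and C8, so it ends up as a bridge across a new six-membered carbon ring.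

Now we return to what the forecaster made of this. The forecaster judged that partner A would be a modest electron donor. It reasoned that activation of the alkene should ease the climb, while the lost stabilization of the ring would work against it. The forecaster argued that C6 would be where the acceptor leaves its largest hole, so it expected C5-C6 to be the shorter of the two forming bonds, despite the chain on C5. The forecaster reasoned that C1 would be the less electrophilic carbon, so it expected C8-C1 to remain considerably longer. The forecaster concluded that the transition state should be central, since bond forming would be only partial.

We turn to the calculation. The path runs in one stage. Energies are given in electronic energy at ωB97M-V/def2-TZVP//B3LYP-D3(BJ)/def2-SVP in the gas phase and a barrier is counted from the separated molecules, unless something else is named. For the height of the climb, the calculation gives a barrier of 16.4 kcal/mol at ωB97M-V/def2-TZVP//B3LYP-D3(BJ)/def2-SVP in the gas phase, in electronic energy, above the separated molecules. The blind forecast of 16.0 kcal/mol for the barrier in electronic energy above the separated molecules at ωB97M-V/def2-TZVP//B3LYP-D3(BJ)/def2-SVP in the gas phase was 0.4 kcal/mol too low, which counts as a hit. For the step as a whole we write down a reaction energy of -10.0 kcal/mol at ωB97M-V/def2-TZVP//B3LYP-D3(BJ)/def2-SVP in the gas phase, in electronic energy, between the separate, relaxed molecules of the two sides.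

Next we go to the geometry and take the forming bonds one at a time. The optimised structure has a C5-C6 distance of 1.89 Å at the transition state. The forecast of 2.15 Å for C5-C6 was 0.26 Å too long. Across the other side of the ring stands a C8-C1 distance of 2.30 Å. The forecast of 2.60 Å for C8-C1 was 0.30 Å too long. We can set beside these a C5-C6 distance of 1.58 Å at the product end of the path and a C8-C1 distance of 1.60 Å.

Lengths are one measure, and we can also count bonds by their order. The charges are IAO charges and the bond orders are of Wiberg's kind, in the IAO basis, at B3LYP-D3(BJ)/def2-SVP. In the ring of partner A the calculation finds C9-C7 with a bond order of 1.62 at the transition state, C5-C9 with a bond order of 1.15 and C7-C8 with a bond order of 1.27. The alkene of partner B stands with C6-C1 with a bond order of 1.30. Electrons shift between the molecules as well: partner A has given up 0.23 e of charge at the transition state, and partner B has taken up 0.23 e of charge at the transition state. On the forming bonds our board now has C5-C6 with a bond order of 0.58 at the transition state and C8-C1 with a bond order of 0.32. C5-C6 has made 62% of its change in bond order, and C8-C1 has made 35% of its change in bond order. On average the two forming bonds stand at 48% of their change in bond order. As for the look of this transition state, the blind forecast that the transition state would be central holds: this is a central transition state.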